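A cyanomethyl group on one end of the azide and a methyl group on one alkene carbon are the substituents that the drawing places at the reacting atoms: `N#CC[N:2]=[N+:6]=[N-:5].C[C:8]1=[CH:1]C1>>C[C@:8]12C[C@H:1]1[N:5]=[N:6][N:2]2CC#N`. As drawn, from left to right, this step is a 1,3-dipolar cycloaddition of an azide to an alkene.

The azide `N#CC[N:2]=[N+:6]=[N-:5]` has a chain of three nitrogens. N2 is its substituted end: it carries the methylene carbon of the cyanomethyl group, and that carbon carries the cyano group. N6 is the central nitrogen, drawn with a formal positive charge, and N5 is the unsubstituted end, drawn with a formal negative charge. A double bond joins N2 to N6, and another joins N6 to N5.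

The alkene partner `C[C:8]1=[CH:1]C1` is a cyclopropene: a three-membered ring of C8, C1 and one unlabelled methylene carbon, with the C8-C1 double bond inside the ring. C8 carries the methyl group and C1 carries one hydrogen. The methylene carbon stands outside the list of reacting atoms.

Two bonds form. N2-C8 joins the substituted end of the azide to the methyl-bearing carbon, and N5-C1 joins the unsubstituted end to the carbon with the hydrogen. N2-N6 drops to a single bond, and C8-C1 drops to a single bond.

What is new in the product `C[C@:8]12C[C@H:1]1[N:5]=[N:6][N:2]2CC#N` is a five-membered ring of N2, N6, N5, C1 and C8, fused to the three-membered ring along the C8-C1 edge. It is drawn with a double bond between N5 and N6 and with no formal charges. C8 now bears the methyl group, N2 and two ring carbons; C1 bears its hydrogen, N5 and two ring carbons. The drawing specifies the configuration at C8 and at C1.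

Both barriers are electronic energies in the gas phase, counted from the separated molecules, on geometries from B3LYP-D3(BJ)/def2-SVP. Between B3LYP-D3(BJ)/def2-SVP and ωB97M-V/def2-TZVP this step's barrier moves by +5.8 kcal/mol: from 8.2 kcal/mol to 14.0 kcal/mol. Over 443 steps of the class, computed alike, that change has a median of +6.3 kcal/mol; its middle eight tenths run from +5.4 kcal/mol to +7.2 kcal/mol: this step lies inside that span. What to allow for on a next step of this class computed alike: 0.9 kcal/mol around the barrier at B3LYP-D3(BJ)/def2-SVP with the class's median added, as in eight of ten or more of these steps. Held against this step: the sum, 14.5 kcal/mol, lies 0.5 kcal/mol from the barrier at ωB97M-V/def2-TZVP, 14.0 kcal/mol: inside the allowance.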